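`C/[C:7](c1cccc(C(F)(F)F)c1)=[S+:9]\[O-:1].CC(=O)[C:8]#[CH:2]`

Two bonds form, C7-C2 and O1-C8; in the same step C7-S9 drops to a single bond and C2-C8 drops from a triple to a double bond. The whole change is drawn as `C/[C:7](c1cccc(C(F)(F)F)c1)=[S+:9]\[O-:1].CC(=O)[C:8]#[CH:2]>>CC(=O)[C:8]1=[CH:2][C@:7](C)(c2cccc(C(F)(F)F)c2)[S:9][O:1]1`. One partner, `C/[C:7](c1cccc(C(F)(F)F)c1)=[S+:9]\[O-:1]`, is an open chain of three atoms, C7, S9 and O1, with a double bond between its carbon and its sulfur, a formal positive charge on S9 and a formal negative charge on O1. C7 carries two groups: a methyl group and a phenyl ring that bears a trifluoromethyl group meta to C7. As drawn, the methyl group stands cis to O1 across the carbon-sulfur double bond, and the aryl ring stands trans to O1. The other partner, `CC(=O)[C:8]#[CH:2]`, has its triple bond between C8 and C2. C8 carries an acetyl group, and C2 is the terminal carbon, with one hydrogen. The product, `CC(=O)[C:8]1=[CH:2][C@:7](C)(c2cccc(C(F)(F)F)c2)[S:9][O:1]1`, holds a five-membered ring. Its atoms run O1, S9, C7, C2, C8 and back to O1, and the structure carries no formal charges. The one double bond of the ring lies between C8 and C2. The acetyl group stays on C8, which now also carries O1, and the hydrogen stays on C2. C7 is now a saturated ring carbon with four different neighbours: the methyl group, the aryl ring, S9 and C2. It is a stereocentre, drawn as one enantiomer. S9 lies between C7 and O1 and carries no further substituent. The aryl ring with its trifluoromethyl group, the methyl group and the acetyl group are drawn unchanged on both sides of the reaction.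

For this reaction's class there is a card, counted over 43 reactions that we computed ourselves; as drawn, each is a 1,3-dipolar cycloaddition of a sulfine (a thiocarbonyl oxide) to an alkyne, and each has a path that joins its two ends; all of them are computed here along the path that bonds the substituted carbon of the alkyne to the oxygen end of the dipole, and vary in the group trans to the oxygen on the thiocarbonyl S-oxide's methyl-bearing carbon and in the group on the triple bond. A barrier counts from the separated molecules; all energies are electronic, at ωB97M-V/def2-TZVP//B3LYP-D3(BJ)/def2-SVP in the gas phase. On the card the middle eight tenths of the barriers run from 18.5 kcal/mol to 23.8 kcal/mol, around a median of 21.2 kcal/mol. How far such an estimate carries, the members show: left out in turn and given the median of the others, they are missed by 1.7 kcal/mol on the mean; for 60% of them the estimate lies within two kcal/mol. This reaction's own estimate, made without it, is 21.3 kcal/mol. The calculation gives a barrier of 18.0 kcal/mol. This barrier lies under the lower end of the span in which eight of ten of the card's barriers lie. At 3.3 kcal/mol too high, the estimate's miss is larger than the card's mean error of 1.7 kcal/mol. At the saddle point, for C7-C2 the card's middle eight tenths run from 2.06 Å to 2.26 Å, the card's estimate is 2.13 Å, the calculated length 2.09 Å; for O1-C8 the card's middle eight tenths run from 2.08 Å to 2.44 Å, the card's estimate is 2.28 Å, the calculated length 2.28 Å. As judged by how far its bonds have changed, the saddle point is early.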